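Which bonds have to be made and which broken in `COC(=O)c1ccc([C:8]2=[C:6](C#N)[C@@H:9]3O[C@H:7]2[CH:5]=[CH:4]3)cc1>>COC(=O)c1ccc(-[c:8]2[c:6](C#N)[cH:9]o[cH:7]2)cc1.[CH:4]#[CH:5]`?

The step drawn here, read from left to right, is a retro-Diels-Alder loss of an alkyne from a 7-oxanorbornadiene to a furan.

Two bonds break, C9-C4 and C7-C5. No new bond forms between atoms that stand apart on the left side of the drawing. The two broken bonds are the whole of the link between the two-carbon unit of C4 and C5 and the remainder of the molecule.

What is the molecule on the left? It is a bicycle: a six-membered carbon ring spanned across its width by a single oxygen bridge. C7 and C9 are the bridgeheads, and each carries that oxygen and one hydrogen. Between them run two carbon bridges. One passes through C6 and C8, which share a double bond, and the other through C4 and C5, which share a double bond as well.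

What sits on the bridge carbons? C6 bears the cyano group. C8 bears a benzene ring, and the methyl ester group stands para to C8 on that ring. C4 and C5 each bear one hydrogen.

What stands on the right? One product is a furan, a five-membered ring with one oxygen, carrying its two substituents on neighbouring ring carbons. The other product is acetylene, made of C4 and C5.

Which bonds change their drawn order? C9-C6 rises to a double bond, and C8-C7 rises to a double bond. C6-C8 drops to a single bond. C5-C4 rises to a triple bond.

Reaction energies are differences between the separate, relaxed molecules of the two sides; all energies are electronic energies in the gas phase; both levels are run on one set of geometries, from B3LYP-D3(BJ)/def2-SVP.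

This step's reaction energy reads 15.5 kcal/mol at M06-2X/def2-TZVP and 19.2 kcal/mol at ωB97M-V/def2-TZVP: the reaction energy shifts by +3.7 kcal/mol.

Within the class, over 242 counted steps, the median shift is +4.5 kcal/mol and eight of ten fall between +3.7 kcal/mol and +5.5 kcal/mol; this step, one of those counted, lies at the lower end of that span.

For a further step of this class, the estimate of the reaction energy at ωB97M-V/def2-TZVP is the value at M06-2X/def2-TZVP plus 4.5 kcal/mol, usually to within 1.0 kcal/mol, that span's farthest reach from its median; such a margin covers the move from one level to the other and says nothing of the error left at the second.

For this step the rule yields 15.5 kcal/mol plus 4.5 kcal/mol, that is 20.0 kcal/mol; the value computed at ωB97M-V/def2-TZVP is 19.2 kcal/mol; the difference, 0.8 kcal/mol, is inside the margin.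

How often such an estimate holds was counted on some computed cases of the class; for further cases it may hold less often.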